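`C/[C:7](O)=[C:5](\N)[CH:1]=O`

Notes to self on the shift of H1 in `C/[C:7](O)=[C:5](\N)[CH:1]=O`, going to `CC(O)C(N)=C=O`.

The forecaster thought first of a hydrogen hopping across three carbons. As drawn, H1 sits on the aldehyde carbon C1, C1 is joined to C5, which carries the amino group, and C5 is double-bonded to C7, which carries the hydroxy group and a methyl group. In the product the former H1 is on C7. Written with its labels the step is `C/[C:7](O)=[C:5](\N)[CH:1]=O>>C[CH:7](O)[C:5](N)=[C:1]=O`. C1-H1 breaks and C7-H1 forms. C7-C5 drops to a single bond, and C5-C1 rises to a double bond. The reacting atoms H1, C1, C5 and C7 close a ring of four at the transition state.

Now the forecast, which was made from the structures alone. The forecaster reasoned that a hydrogen shift through such a compact ring would be electronically disfavoured. It reasoned that the migrating hydrogen would keep only partial bonding to either carbon. The forecaster judged that the substituents would not help much. It thought that the conjugation of the reactant would be largely given up on the way to the product, and that the ketene would be a high-energy group. The amino group was expected to take something off the barrier, but the forecaster concluded that the cost of the four-centre arrangement would still decide the height. The barrier was therefore expected to be very large.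

On the position of the saddle point, the forecaster assumed that the product would lie well above the reactant. From that it inferred that the transition state should sit on the product side. For the two partial bonds to H1 the forecaster pictured roughly equal lengths to begin with. It then reasoned that the energy difference should tilt the balance, so that the breaking bond would be stretched beyond the length of the forming one.

Now the calculation, geometry before energy. The reference values are C1-H1 measuring 1.12 Å at the reactant end of the path and C7-H1 measuring 1.11 Å at the product end of the path. For the forming bond, the optimised saddle point has C7-H1 measuring 1.62 Å at the transition state. On this length, the forecast of 1.42 Å for C7-H1 is 0.20 Å shorter than the calculated value. The breaking bond comes next, with C1-H1 measuring 1.34 Å. The forecast of 1.50 Å for C1-H1 is 0.16 Å longer than the calculated value. Side by side, C1-H1 at the transition state, 1.34 Å, is shorter than C7-H1, 1.62 Å.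

The saddle point carries a single imaginary frequency of 974i cm-1. In that mode, of the stretching of the two forming and breaking bonds in the imaginary mode, C7-H1 makes up 61%, and of the stretching of the two forming and breaking bonds in the imaginary mode, C1-H1 makes up 39%.

How do the bonds stand electronically? A convention to note down: bond orders are Wiberg bond orders in the IAO basis and charges are IAO charges. At the saddle point the hydrogen is tied by a bond order of 0.32 for C7-H1 at the transition state and a bond order of 0.53 for C1-H1. The carbon skeleton shows a bond order of 1.44 for C5-C1 and a bond order of 1.03 for C7-C5. H1 itself goes from H1 with a charge of 0.06 e at the reactant end of the path to H1 with a charge of 0.02 e at the transition state. As for timing, the path has a single stage, and along the path C1-H1 and C7-H1 change together. The same analysis gives a synchronicity of 0.91 at the transition state.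

In terms of progress, C7-H1 has made 34% of its change in bond order at the transition state, and C1-H1 has made 41% of its change in bond order. On average the two forming and breaking bonds stand at 38% of their change in bond order. Where the saddle point lies on the path: the blind forecast that the transition state would be late does not hold: the saddle point is early.

Finally the energies. For these, energies are given in electronic energy at B3LYP-D3(BJ)/def2-SVP in the gas phase, unless something else is named, and a barrier is counted from the minimum at the reactant end of the path. The two ends of the path are separated by a reaction energy in electronic energy between the minima at the two ends of the path at B3LYP-D3(BJ)/def2-SVP in the gas phase that comes to 18.3 kcal/mol. The climb to the four-membered ring comes out as a barrier in electronic energy above the minimum at the reactant end of the path at B3LYP-D3(BJ)/def2-SVP in the gas phase that comes to 61.7 kcal/mol. Against that number, the blind forecast of 72.0 kcal/mol for the barrier in electronic energy above the minimum at the reactant end of the path at B3LYP-D3(BJ)/def2-SVP in the gas phase lies 10.3 kcal/mol over the calculated value.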